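`C[N:3]=[N+:4]=[N-:5].C/[CH:1]=[CH:2]\[N+](=O)[O-]>>C[N:3]1[N:4]=[N:5][C@@H:1](C)[C@H:2]1[N+](=O)[O-]`

`C=CC[N:3]=[N+:4]=[N-:5].C/[CH:1]=[CH:2]\[N+](=O)[O-]>>C=CC[N:3]1[N:4]=[N:5][C@@H:1](C)[C@H:2]1[N+](=O)[O-]`

As drawn, from left to right, either reaction is a 1,3-dipolar cycloaddition of an azide to an alkene.

The alkene is the same in the methyl member and the allyl member. It has a double bond between C1 and C2, with a methyl group on C1 and a nitro group on C2, and these two groups are drawn cis. The azide chain is also the same: N3, N4 and N5 in a row, with a formal positive charge on N4 and a formal negative charge on N5. In both reactions two bonds form: N3-C2 forms, and N5-C1 forms. N3-N4 drops to a single bond, and C2-C1 drops to a single bond. No bond breaks.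

The one change is the group on N3. The methyl member has a methyl group there. The allyl member has an allyl group, joined through its saturated carbon and ending in a carbon-carbon double bond of its own. This group sits directly on an atom that takes a new bond, while the allyl double bond stands outside the reacting atoms.

Each product is a five-membered ring of N3, N4, N5, C1 and C2. N3 carries the changed group, C1 the methyl group and C2 the nitro group.

Both members' barriers are counted from the separated molecules; one set of geometries, from B3LYP-D3(BJ)/def2-SVP, serves both levels; the numbers compared are electronic energies in the gas phase; two barriers that lie 1.0 kcal/mol or less apart count as too close to call.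

At B3LYP-D3(BJ)/def2-SVP the barrier is 11.6 kcal/mol for the methyl member and 12.0 kcal/mol for the allyl member: the two lie 0.4 kcal/mol apart, too close to call.

The methyl member's barrier stands at 17.4 kcal/mol and the allyl member's at 19.5 kcal/mol at ωB97M-V/def2-TZVP: the two lie 2.1 kcal/mol apart, and the methyl member has the lower barrier.

With the change of level the methyl member's barrier moves by +5.8 kcal/mol and the allyl member's by +7.5 kcal/mol; the allyl member's barrier less the methyl member's makes a gap of +0.4 kcal/mol before the change and of +2.1 kcal/mol after, a move of 1.7 kcal/mol.

Over 490 counted pairs, made of 505 reactions of this class, by size, the median move is 6.2 kcal/mol for a barrier and 0.4 kcal/mol for a gap, and eight gaps of ten move by 0.8 kcal/mol or less; the order that is called at B3LYP-D3(BJ)/def2-SVP, in 278 pairs, stands at ωB97M-V/def2-TZVP in 240, is turned round in none and is too close to call in 38; this pair is among those counted.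

As for a further pair of this class, the gap at ωB97M-V/def2-TZVP is estimated as the gap at B3LYP-D3(BJ)/def2-SVP, plus or minus 0.8 kcal/mol in eight cases of ten; a barrier by itself moves by 6.2 kcal/mol in the median, at least twice as far as a gap (0.4 kcal/mol); what is counted is what the change of level does to a pair's gap, not the error of either level.

Worked on this pair: a move of 1.7 kcal/mol, beyond the allowance of 0.8 kcal/mol; the order of the two is too close to call at B3LYP-D3(BJ)/def2-SVP and called at ωB97M-V/def2-TZVP, with the methyl member the lower.

How often such an estimate holds was counted on some computed cases of the class; for further cases it may hold less often.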